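Before you think about energies, look at what is drawn. Here is the 3-chlorophenyl member: `CC[N:3]=[N+:5]=[N-:6].Clc1cccc([C:8]#[CH:2])c1>>CC[n:3]1[n:5][n:6][cH:2][c:8]1-c1cccc(Cl)c1`. The other member keeps the azide `CC[N:3]=[N+:5]=[N-:6]` and takes the alkyne `[CH:2]#[C:8]c1ncco1`. Which groups sit on the reacting atoms? N3 carries the ethyl group, C2 carries only a hydrogen, and C8 carries the ring. That ring is the one change, and it stands directly on an atom that gains a bond. In the 3-chlorophenyl group the chlorine sits meta to the ring carbon joined to C8. In the oxazol-2-yl group that ring carbon lies between a ring nitrogen and a ring oxygen. Two bonds must form, N3-C8 and N6-C2, so a ring of five atoms closes.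

What would you predict from that alone? The forecaster reasoned that the filled orbital of the azide would interact mainly with the empty orbital of the alkyne. It reasoned that a group pulling density out of the triple bond would lower that empty orbital and with it the barrier. A meta chlorine was thought to be only a weak pull. The oxazol-2-yl ring should be a stronger pull, conjugating directly with the triple bond. The forecaster expected the oxazol-2-yl member to have the lower barrier, and it guessed a figure for the gap.

What follows is electronic energy at ωB97M-V/def2-TZVP on geometries from B3LYP-D3(BJ)/def2-SVP in the gas phase, with each barrier counted from the separated molecules, wherever nothing else is named. As for the two barriers, the blind forecast that the oxazol-2-yl member would have the lower barrier holds: the barrier in electronic energy above the separated molecules at ωB97M-V/def2-TZVP//B3LYP-D3(BJ)/def2-SVP in the gas phase for the oxazol-2-yl member, 15.6 kcal/mol, is lower than that for the 3-chlorophenyl member, 18.0 kcal/mol. Put as one difference, the barrier in electronic energy above the separated molecules at ωB97M-V/def2-TZVP//B3LYP-D3(BJ)/def2-SVP in the gas phase of the 3-chlorophenyl member lies 2.4 kcal/mol above that of the oxazol-2-yl member. The blind forecast of 1.5 kcal/mol for the gap by which the oxazol-2-yl member would lie below the other, both barriers taken in electronic energy above the separated molecules at ωB97M-V/def2-TZVP//B3LYP-D3(BJ)/def2-SVP in the gas phase, came out 0.9 kcal/mol too small, which counts as a hit.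

Now you open each transition state. By bond order is meant the Wiberg bond order in the IAO basis, by charge the IAO charge, at B3LYP-D3(BJ)/def2-SVP. How far has each new bond come, N3-C8 on the ring-bearing carbon and N6-C2 on the other end of the alkyne? At the transition state of the 3-chlorophenyl member, N6-C2 and N3-C8 are about equally far along, and at the transition state of the oxazol-2-yl member, N6-C2 and N3-C8 are about equally far along. The two members are about the same in the mean share of their change in bond order that the two forming bonds have made and the charge on N6, all at the transition state. And the place on the path? The transition state is early in both members. How evenly do the two bonds change? The synchronicity at the transition state of the 3-chlorophenyl member, 0.92, is smaller than that at the transition state of the oxazol-2-yl member, 0.99.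

Next, turn to the atoms that meet. At the ring-bearing carbon, the charge on C8 at the transition state of the oxazol-2-yl member, -0.05 e, is more negative than that at the transition state of the 3-chlorophenyl member, -0.02 e. At its partner, the charge on N3 at the transition state of the 3-chlorophenyl member, -0.21 e, is more negative than that at the transition state of the oxazol-2-yl member, -0.18 e. The terminal carbon C2 shows -0.21 e on C2 at the transition state of the 3-chlorophenyl member and -0.19 e on C2 at the transition state of the oxazol-2-yl member.

Where does the step end? The reaction energy in electronic energy between the separate, relaxed molecules of the two sides at ωB97M-V/def2-TZVP//B3LYP-D3(BJ)/def2-SVP in the gas phase for the 3-chlorophenyl member, -74.6 kcal/mol, is higher than that for the oxazol-2-yl member, -80.4 kcal/mol. Finally, the barrier in electronic energy above the separated molecules at B3LYP-D3(BJ)/def2-SVP in the gas phase for the 3-chlorophenyl member, 12.5 kcal/mol, is higher than that for the oxazol-2-yl member, 9.6 kcal/mol.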